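Let us start with the bonds: in `C/[CH:5]=[CH:3]/[CH:1]=[CH2:8].O=C1NC(=O)[CH:4]=[CH:9]1>>C[C@@H:5]1[CH:3]=[CH:1][CH2:8][C@H:9]2C(=O)NC(=O)[C@@H:4]12` we have to make C8-C9 and C5-C4. C8 and C5 are the two ends of the diene, and C9 and C4 belong to the five-membered ring with the nitrogen and the two carbonyl groups. A new ring of six closes through C5, C3, C1, C8, C9 and C4. On the way, C8-C1, C3-C5 and C9-C4 each drop to a single bond, and C1-C3 rises to a double bond. The step drawn here, read from left to right, is a Diels-Alder reaction. The transition state we are looking at is exo, with the reacting atoms in a ring of six.

How high is that saddle point? Which kind of energy do we mean when we quote a height, and from which starting point do we count it?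

On the board goes the setting, unless another is named: electronic energy, ωB97M-V/def2-TZVP//B3LYP-D3(BJ)/def2-SVP, the gas phase, with a barrier measured from the separated molecules. Our opening entry is a 13.5 kcal/mol barrier above the separated molecules, in electronic energy at ωB97M-V/def2-TZVP//B3LYP-D3(BJ)/def2-SVP in the gas phase.

Now we walk through the kinds of energy, one at a time. Zero-point energy enters next, and we write a 15.5 kcal/mol barrier above the separated molecules, in electronic energy with zero-point energy at ωB97M-V/def2-TZVP//B3LYP-D3(BJ)/def2-SVP in the gas phase. Enthalpy is the next entry, with a 14.6 kcal/mol barrier above the separated molecules, in enthalpy at ωB97M-V/def2-TZVP//B3LYP-D3(BJ)/def2-SVP in the gas phase. The free energy comes as a 28.6 kcal/mol barrier above the separated molecules, in free energy (harmonic, 1 atm) at ωB97M-V/def2-TZVP//B3LYP-D3(BJ)/def2-SVP in the gas phase.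

The treatment of low modes after Grimme places each vibration's entropy between that of a harmonic oscillator and that of a free rotor, closer to the rotor the softer the vibration, while zero-point energy and enthalpy stay harmonic. With that treatment we have a 28.9 kcal/mol barrier above the separated molecules, in free energy (low modes after Grimme, 1 atm) at ωB97M-V/def2-TZVP//B3LYP-D3(BJ)/def2-SVP in the gas phase.

What happens when we change the standard state? The harmonic entry becomes a 26.7 kcal/mol barrier above the separated molecules, in free energy (harmonic, 1 M) at ωB97M-V/def2-TZVP//B3LYP-D3(BJ)/def2-SVP in the gas phase. The entry with treated low modes becomes a 27.0 kcal/mol barrier above the separated molecules, in free energy (low modes after Grimme, 1 M) at ωB97M-V/def2-TZVP//B3LYP-D3(BJ)/def2-SVP in the gas phase.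

Now the starting point of the count. The two partners also form a complex, and we can start from there. The electronic energy then shows a 15.8 kcal/mol barrier above the complex of the two partners, in electronic energy at ωB97M-V/def2-TZVP//B3LYP-D3(BJ)/def2-SVP in the gas phase. For the free energy with treated low modes, we write an 18.9 kcal/mol barrier above the complex of the two partners, in free energy (low modes after Grimme, 1 atm) at ωB97M-V/def2-TZVP//B3LYP-D3(BJ)/def2-SVP in the gas phase.

How far apart do the two zeros lie? Counted from the complex of the two partners the barrier in electronic energy at B3LYP-D3(BJ)/def2-SVP in the gas phase is 4.7 kcal/mol higher than counted from the separated molecules. Keep basis-set superposition in mind: with a double-zeta basis, partners that sit close use each other's basis functions, so the complex and the saddle point both come out a few kcal/mol too low relative to the separated molecules.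

That leaves the far end of the path, where the new ring stands complete. The step ends with a reaction energy that comes to -41.4 kcal/mol between the minima at the two ends of the path, in electronic energy at B3LYP-D3(BJ)/def2-SVP in the gas phase. We also write a reaction energy that comes to -45.0 kcal/mol between the minima at the two ends of the path, in electronic energy at ωB97M-V/def2-TZVP//B3LYP-D3(BJ)/def2-SVP in the gas phase.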